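The bonds at issue in the step `[H]/N=[C:9](\N)[C:1](=C)/[C:6](N)=[N:5]/[H]>>[H]/N=[C:9](\N)[NH:5][C:6](N)=[C:1]=C` are C9-N5, which has to be made, and C9-C1, which has to be broken. By its class are meant the steps of two public data sets, computed anew, that share its pattern of bonds formed, broken and changed in order between the same elements.

The reactant is an open-chain, uncharged molecule built around C1. This carbon carries a terminal methylene group through a double bond, and its two other neighbours are C9 and C6. Each of these is the central carbon of an amidine unit. C9 bears an amino group and an imino nitrogen with its hydrogen; C6 bears an amino group and the imino nitrogen N5, which also has its hydrogen. The molecule holds no ring, and N5 and C9 are separated by two atoms, C6 and C1.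

The step takes the amidine unit of C9 away from C1 and attaches it to N5. C9 keeps its amino group and its imino nitrogen and exchanges one neighbour for another. At the saddle point the reacting atoms C9, C1, C6 and N5 form a ring of four atoms.

In the product, C9-N5 is the new bond, C6-N5 drops to a single bond and C6-C1 rises to a double bond. N5 now bears C9, C6 and its hydrogen, and it belongs to a guanidine unit built on C9. C6 bears its amino group and N5, and C1 stands between two double bonds, to C6 and to the methylene carbon, as the centre of an allene.

Gas phase, electronic energies, barriers from the minimum at the reactant end of the path; the geometries come from B3LYP-D3(BJ)/def2-SVP. -0.4 kcal/mol: by so much this step's barrier moves from M06-2X/def2-TZVP, 70.4 kcal/mol, to ωB97M-V/def2-TZVP, 70.0 kcal/mol. Among the 282 steps of its class computed alike the median move is -0.1 kcal/mol; between -0.8 kcal/mol and +1.0 kcal/mol lie eight of ten: this step lies inside that span. Between M06-2X/def2-TZVP and ωB97M-V/def2-TZVP the class's median move is small, -0.1 kcal/mol: on a next step of this class computed alike it is the allowance that counts: 1.1 kcal/mol around the barrier at M06-2X/def2-TZVP with the median added, as in eight of ten or more of these steps. This step's own sum, 70.3 kcal/mol, misses its barrier at ωB97M-V/def2-TZVP by 0.3 kcal/mol: within the allowance; with nothing added the two barriers lie 0.4 kcal/mol apart; this step is itself among the 282 steps counted.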